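`[H]/N=[C:4]1\[O:3][CH2:7][C@@H:2]1N`

The reactant carries an amino group on C2 and an imino group on C4, and these two neighbouring carbons belong to a four-membered ring that is completed by O3 and C7; the reaction as drawn is `[H]/N=[C:4]1\[O:3][CH2:7][C@@H:2]1N>>N[CH:2]=[CH2:7].N=[C:4]=[O:3]`. A carbon-carbon bond breaks, a carbon-oxygen bond breaks, a carbon-carbon single bond becomes a double bond and a carbon-oxygen single bond becomes a double bond: this pattern the step shares with the other members of its class, steps that start from one molecule, all from two public data sets, all recomputed at one level. Membership goes by the changing bonds and by which of them share an atom, not by what else the molecule bears; the largest member has 9 non-hydrogen atoms. In the reactant, C2 is a stereocentre: it bears one hydrogen and the amino group, and its ring neighbours are C4 and C7. C7 is a methylene carbon bonded to C2 and O3. O3 is the ring oxygen, held by single bonds to C7 and C4. C4 bears no hydrogen; outside the ring it has a double bond to a nitrogen that carries one hydrogen. The two bonds that break, C2-C4 and C7-O3, share no atom and stand opposite each other in the ring. Their breaking divides the ring into a fragment of C2 and C7 and a fragment of C4 and O3. C2-C7 rises to a double bond, and O3-C4 rises to a double bond. At the saddle point the reacting atoms form a ring of four atoms. One molecule gives two: `[CH2:7]=[CH:2]N`, with the amino group on the new double bond at C2 and a methylene end at C7, and `N=[C:4]=[O:3]`, in which C4 now bears double bonds to both nitrogen and O3. B3LYP-D3(BJ)/def2-SVP for energies, geometries and harmonic frequencies alike, an ideal gas at 298.15 K and 1 atm; in this class one molecule passes through the saddle point, and barriers count from the minimum at the reactant end of the path. Zero-point energy, thermal enthalpy and entropy all change on the way up; the first two changes, and minus the temperature times the third, make the electronic barrier a free energy of activation. In free energy the barrier of this step reads 47.1 kcal/mol, in electronic energy 51.1 kcal/mol: they differ by the correction, -4.0 kcal/mol. By itself the entropy term is -0.9 kcal/mol: on one molecule's way to the saddle point, translation and nearly all rotation stay as they were. 90 of this class's steps give a median correction of -3.5 kcal/mol; their middle four fifths span -4.6 kcal/mol to -2.7 kcal/mol; the step told here lies inside that range. With 3.5 kcal/mol taken off, the electronic barrier met the barrier in free energy within 1.1 kcal/mol in at least four of five counted steps; the same serves for a further step of the class. 51.1 kcal/mol less 3.5 kcal/mol leaves 47.6 kcal/mol; computed: 47.1 kcal/mol; the gap, 0.5 kcal/mol, lies inside the margin.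

How often such an estimate holds was counted on some computed cases of the class; for further cases it may hold less often.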